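`CC(C)/[CH:5]=[S+:7]/[O-:8].CC/[CH:4]=[CH:1]\C>>CC[C@@H:4]1[C@H:5](C(C)C)[S:7][O:8][C@@H:1]1C`

`CC(C)/[CH:5]=[S+:7]/[O-:8].C/[CH:1]=[CH:4]\OC(F)(F)F>>CC(C)[C@@H:5]1[S:7][O:8][C@H:1](C)[C@@H:4]1OC(F)(F)F`

As drawn, from left to right, either reaction is a 1,3-dipolar cycloaddition of a sulfine (a thiocarbonyl oxide) to an alkene.

In the ethyl member and the trifluoromethoxy member alike, the dipole is the sulfine `CC(C)/[CH:5]=[S+:7]/[O-:8]`. Its C5 carries an isopropyl group and a hydrogen and is double-bonded to S7, which bears the formal positive charge and is singly bonded to O8, the seat of the formal negative charge. The alkene of each member has the double bond C1-C4, with a methyl group and a hydrogen on C1. Two new bonds form in both reactions: C5-C4 and O8-C1. C5-S7 drops to a single bond, and C4-C1 drops to a single bond. The one group that is changed stands on C4: the ethyl member has an ethyl group there, joined through its methylene carbon, and the trifluoromethoxy member has a trifluoromethoxy group, joined through its oxygen atom. C4 is an end of the new bond C5-C4, so the changed group sits directly on an atom of a forming bond. Each product is a neutral ring of five atoms, running C4, C5, S7, O8, C1, and it keeps all three substituents on their carbons.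

Gaps of 1.0 kcal/mol or less are left uncalled; each structure is the one optimised at B3LYP-D3(BJ)/def2-SVP, whatever the level of its energy; the numbers compared are electronic energies in the gas phase; for either member a barrier is the height above the separated molecules.

The ethyl member's barrier stands at 20.4 kcal/mol and the trifluoromethoxy member's at 19.1 kcal/mol at B3LYP/def2-SVP; between the two lies a gap of 1.3 kcal/mol, the trifluoromethoxy member being the lower.

The barriers at B3LYP-D3(BJ)/def2-SVP are 9.1 kcal/mol for the ethyl member and 8.5 kcal/mol for the trifluoromethoxy member; the gap, 0.6 kcal/mol, is too close to call.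

Between B3LYP/def2-SVP and B3LYP-D3(BJ)/def2-SVP the two barriers move by -11.3 kcal/mol (the ethyl member) and -10.6 kcal/mol (the trifluoromethoxy member); taken as the trifluoromethoxy member's barrier less the ethyl member's, the gap is -1.3 kcal/mol at B3LYP/def2-SVP and -0.6 kcal/mol at B3LYP-D3(BJ)/def2-SVP, a move of 0.7 kcal/mol.

For the 436 pairs counted in this class, which 356 reactions make up, 10.2 kcal/mol is the median size of a barrier's move and 0.6 kcal/mol that of a gap's; eight of ten gaps move by 1.1 kcal/mol or less; of the 280 pairs whose gap is called at B3LYP/def2-SVP, the order is kept at B3LYP-D3(BJ)/def2-SVP by 250, turned round by none and too close to call for 30; this pair is among those counted.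

When a further pair of the class is taken up, what the gap is at B3LYP/def2-SVP serves as the estimate at B3LYP-D3(BJ)/def2-SVP, and 1.1 kcal/mol is what eight of ten keep within; a single barrier is another matter: its median move, 10.2 kcal/mol, is at least twice the gap's, 0.6 kcal/mol; what is counted is how the change of level carries through a pair, not the error of either level.

The gap of this pair moves by 0.7 kcal/mol, which lies within the 1.1 kcal/mol of eight in ten; the trifluoromethoxy member has the lower barrier at B3LYP/def2-SVP; at B3LYP-D3(BJ)/def2-SVP the two are too close to call.

How often such an estimate holds was counted on some computed cases of the class; for further cases it may hold less often.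

Oxidised sulfur needs a larger basis than def2-SVP. On the same geometries the more reliable ωB97M-V/def2-TZVP gives barriers of 20.0 kcal/mol for the ethyl member and 20.1 kcal/mol for the trifluoromethoxy member.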